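`CCC[C:9](=[O:1])[N-:5][N+:2]#[C:4]c1ccccc1`

Student: How does this open chain close to a ring, and what does the closure cost?

Tutor: How far apart are O1 and C4 when the step passes its transition state? Start with the step as drawn: `CCC[C:9](=[O:1])[N-:5][N+:2]#[C:4]c1ccccc1>>CCC[c:9]1[o:1][c:4](-c2ccccc2)[n:2][n:5]1`

As drawn, from left to right, this step is a ring closure of an N-acyl nitrile imine to a 1,3,4-oxadiazole.

Read the left side atom by atom. C9 carries the propyl chain, is double-bonded to O1 and is also bonded to N5, which bears a formal negative charge. N5 is joined to N2, which bears a formal positive charge and a triple bond to C4, and C4 carries the phenyl ring. On the right, O1 is bonded to both C4 and C9, so a ring closes. The product holds a five-membered ring. One bond forms, C4-O1, and none breaks as drawn. What, then, becomes of C9-O1, N5-C9 and C4-N2, the bonds drawn differently on the two sides? And how much of all this has happened at the transition state?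

The optimised structure of that point answers the opening question with a C4-O1 distance of 2.33 Å at the transition state. The closed ring has a C4-O1 distance of 1.36 Å at the product end of the path.

Now the bonds themselves: the bond orders are of Wiberg's kind, in the IAO basis and the charges are IAO charges, at B3LYP-D3(BJ)/def2-SVP. The new bond stands at a bond order of 0.21 for C4-O1 at the transition state, and the three ring bonds in question stand at a bond order of 1.63 for C9-O1, a bond order of 1.21 for N5-C9 and a bond order of 2.21 for C4-N2. In the calculation, C4-O1 has covered 16% of the way to its product bond order. The transition state is early, and the path runs in one stage.

Do the two atoms of the new bond change their charges on the way? The reactant has -0.47 e on O1 at the reactant end of the path and 0.10 e on C4. The transition state has -0.47 e on O1 at the transition state and 0.19 e on C4.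

How high is the climb to that point, and where does the step end? Barriers are counted from the minimum at the reactant end of the path; unless something else is named they are given in electronic energy, in the gas phase, at ωB97M-V/def2-TZVP//B3LYP-D3(BJ)/def2-SVP. The climb comes out as a barrier of 4.9 kcal/mol in electronic energy above the minimum at the reactant end of the path at ωB97M-V/def2-TZVP//B3LYP-D3(BJ)/def2-SVP in the gas phase. The step ends at a reaction energy of -41.9 kcal/mol in electronic energy between the minima at the two ends of the path at ωB97M-V/def2-TZVP//B3LYP-D3(BJ)/def2-SVP in the gas phase.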